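Which bonds change when the two molecules of this reaction combine, and how high is the barrier of the step? In `[CH:9]#[N+:4][NH-:3].CN(C)C(=O)[C:8](C)=[CH2:2]>>CN(C)C(=O)[C@@:8]1(C)[NH:3][N:4]=[CH:9][CH2:2]1`, a hydrogen sits on C9 and a hydrogen on N3, while C8 carries a methyl group and the dimethylamide group, the latter through its carbonyl carbon, and C2 is a methylene end with two hydrogens. As drawn, from left to right, this step is a 1,3-dipolar cycloaddition of a nitrile imine to an alkene.

The nitrile imine `[CH:9]#[N+:4][NH-:3]` is a chain of three heavy atoms: C9, N4 and N3. A triple bond joins C9 to N4, N4 bears a formal positive charge, N3 bears a formal negative charge, and a single bond joins N4 to N3. The alkene `[CH2:2]=[C:8](C)C(=O)N(C)C` has its double bond between C2 and C8 and carries no formal charge. The nitrile imine offers two reacting ends, C9 and N3, and the alkene offers two, C2 and C8.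

The pairing as drawn is C9 with C2 and N3 with C8. Two bonds form. The new bond C9-C2 joins the carbon end of the chain to the methylene end of the alkene, and the new bond N3-C8 joins the nitrogen end of the chain to the substituted carbon. C9-N4 drops from a triple to a double bond, and C2-C8 drops to a single bond. N4-N3 is drawn as a single bond on both sides.

The product `CN(C)C(=O)[C@:8]1(C)[CH2:2][CH:9]=[N:4][NH:3]1` holds a new five-membered ring of C8, N3, N4, C9 and C2, and it has no formal charges. C8 now bears four different groups, namely N3, C2, the methyl group and the dimethylamide group, and it is drawn with a defined configuration.

In this class two molecules meet at the saddle point; level, geometries and harmonic frequencies: B3LYP-D3(BJ)/def2-SVP; ideal gases, 298.15 K, 1 atm each; barriers count from the separated molecules. A Gibbs free energy of activation adds to the electronic barrier the changes in zero-point energy, thermal enthalpy and, times minus the temperature, entropy. In electronic energy 2.4 kcal/mol, in free energy 15.7 kcal/mol: this reaction's correction comes to +13.3 kcal/mol. The entropy term alone comes to +12.5 kcal/mol: at the saddle point two molecules move as one unit, and free motion has turned into vibration. In the 176 reactions counted for this class the median correction is +13.2 kcal/mol, four in five from +12.5 kcal/mol to +14.3 kcal/mol; here it lies inside that range. Adding 13.2 kcal/mol to the electronic barrier of each of these reactions gave the one in free energy to within 1.1 kcal/mol in at least four cases in five: the margin to keep. For this reaction the sum is 15.6 kcal/mol, the computed barrier 15.7 kcal/mol: a gap of 0.1 kcal/mol, inside the margin.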